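`C[CH:4]1[C:3](O)=[N:1][C:7]1(C)C`

Start with four atoms: N1, C3, C4 and C7. In the reactant `C[CH:4]1[C:3](O)=[N:1][C:7]1(C)C` they are joined one to the next in a closed loop, and every bond that changes in this step lies between two of them. C3 carries a hydroxyl group, C4 a methyl group and a hydrogen, C7 two methyl groups. What does the product look like? It is the open chain `C/[CH:4]=[C:3](\O)[N:1]=[C:7](C)C`, with the same four atoms in a row that runs C4, C3, N1, C7.

Now read the changes off the two drawings. C7-C4 breaks, and that opens the loop. C4-C3 rises to a double bond. C3-N1 drops to a single bond. C7-N1 rises to a double bond. One bond is lost, none is made new, and the two double bonds of the product sit where the reactant had single bonds. At the saddle point the reacting atoms form a ring of four atoms.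

Where do the geometries come from? The saddle point and the minima on both sides of it were optimised at B3LYP-D3(BJ)/def2-SVP, and every other level you will hear about is a single point on those same structures.

That leaves you with questions. How high is the barrier to opening this loop? What number does each of the other levels put on it? And does the open chain lie above or below the reactant?

You need a convention for the energies. Here it is: barriers are counted from the minimum at the reactant end of the path; unless something else is named they are given in electronic energy, in the gas phase, at B3LYP-D3(BJ)/def2-SVP.

Take the barrier at the level of the geometries to begin with, where the opening costs a barrier of 34.6 kcal/mol in electronic energy above the minimum at the reactant end of the path at B3LYP-D3(BJ)/def2-SVP in the gas phase. With the same basis set, next in line stands a barrier of 34.3 kcal/mol in electronic energy above the minimum at the reactant end of the path at B3LYP/def2-SVP//B3LYP-D3(BJ)/def2-SVP in the gas phase. Turn then to the two levels with the other basis set. One of them assigns the step a barrier of 38.7 kcal/mol in electronic energy above the minimum at the reactant end of the path at M06-2X/def2-TZVP//B3LYP-D3(BJ)/def2-SVP in the gas phase. From the other comes a barrier of 39.1 kcal/mol in electronic energy above the minimum at the reactant end of the path at ωB97M-V/def2-TZVP//B3LYP-D3(BJ)/def2-SVP in the gas phase.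

And the two ends of the path? In the same order of levels, the ring opening has a reaction energy of -1.0 kcal/mol in electronic energy between the minima at the two ends of the path at B3LYP-D3(BJ)/def2-SVP in the gas phase. After it you meet a reaction energy of -2.1 kcal/mol in electronic energy between the minima at the two ends of the path at B3LYP/def2-SVP//B3LYP-D3(BJ)/def2-SVP in the gas phase. The third entry is a reaction energy of 1.6 kcal/mol in electronic energy between the minima at the two ends of the path at M06-2X/def2-TZVP//B3LYP-D3(BJ)/def2-SVP in the gas phase. The fourth is a reaction energy of 4.0 kcal/mol in electronic energy between the minima at the two ends of the path at ωB97M-V/def2-TZVP//B3LYP-D3(BJ)/def2-SVP in the gas phase.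

How do the barriers stand against the one you started from? Go through them once again in the same order. Set against B3LYP-D3(BJ)/def2-SVP, B3LYP/def2-SVP//B3LYP-D3(BJ)/def2-SVP moves the barrier, counted from the minimum at the reactant end of the path, by 0.3 kcal/mol, which counts as about the same, both in electronic energy in the gas phase. Set against B3LYP-D3(BJ)/def2-SVP, M06-2X/def2-TZVP//B3LYP-D3(BJ)/def2-SVP raises the barrier, counted from the minimum at the reactant end of the path, by 4.1 kcal/mol, both in electronic energy in the gas phase. Set against B3LYP-D3(BJ)/def2-SVP, ωB97M-V/def2-TZVP//B3LYP-D3(BJ)/def2-SVP raises the barrier, counted from the minimum at the reactant end of the path, by 4.5 kcal/mol, both in electronic energy in the gas phase.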